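Bonds to make and break, with the labels of `CO[c:6]1[cH:4][cH:7]c(=O)o[cH:5]1.C[C:3]#[C:9]C>>CO[C:6]1=[CH:4][C@@H:7]2C(=O)O[C@H:5]1[C:9](C)=[C:3]2C`: C7-C3 forms and C5-C9 forms, each one joining a ring carbon of the pyrone `COc1ccc(=O)oc1` to a carbon of the triple bond of the alkyne `CC#CC`. The step drawn here, read from left to right, is a Diels-Alder reaction of a 2-pyrone with an alkyne.

Nothing drawn gets cut outright in this step. Everything beyond those two new bonds is a shift in bond order, so the ring needs a careful read.

The pyrone ring has six atoms. Going round it: C6, C4, C7, the carbonyl carbon, the ring oxygen, C5, and back to C6. Drawn with alternating bonds, the pyrone has its carbon-carbon double bonds at C7-C4 and C6-C5, with C4-C6 as the single bond between them. In the product, C4-C6 rises to a double bond. C7-C4 drops to a single bond, and C6-C5 drops to a single bond. On the alkyne side, C3-C9 starts as a triple bond and drops to a double bond.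

Now what sits on the reacting atoms. C7 carries one hydrogen and is bonded directly to the carbonyl carbon of the ring ester. C5 also carries one hydrogen, and it is bonded directly to the ring oxygen. So the two pyrone carbons that take new bonds flank the ester unit, one on its carbonyl side and one on its oxygen side. C6 carries the methoxy group and is bonded to C5, which puts that group next to one reacting carbon. C4 carries one hydrogen and lies between C6 and C7. On the alkyne, C3 and C9 each carry one methyl group and nothing else, so the alkyne is symmetrical as drawn, and the labels alone tell its two carbons apart: C3 goes to C7, C9 goes to C5.

The product is `CO[C:6]1=[CH:4][C@@H:7]2C(=O)O[C@H:5]1[C:9](C)=[C:3]2C`. C7 and C5 are now the two junction carbons, linked by three bridges of two atoms each: C4 and C6; the carbonyl carbon and the ring oxygen; C3 and C9. The ester unit stays in place as one bridge, the methoxy group stays on C6, and the two methyl groups stay on C3 and C9.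

A bond's progress is the share made of its change in Wiberg bond order from end to end of the path; the energies, electronic, in the gas phase, at B3LYP-D3(BJ)/def2-SVP, count from the complex of the two partners. 24.1 kcal/mol up to the saddle point, -35.2 kcal/mol from end to end of the path. The saddle point in numbers: C7-C3 2.41 Å (bond order 0.25) and C5-C9 2.11 Å (bond order 0.39). 33%: so far, on the mean, the two forming bonds have come at the saddle point; over 157 steps of the class, computed alike, the median is 33%, and the middle eight tenths run from 31% to 35%: this step lies inside that span. Cut in two at their median reaction energy, -31.9 kcal/mol, these steps part so: the more downhill half has its saddle points at a median of 32%, the other half at 34%: in this class the bonds have come less far at the saddle points of the more downhill steps; this step is of the more downhill half. Beside two other classes computed alike, from the most downhill on, each with its median reaction energy and the median of how far the bonds have come at its saddle points: a reduction of a carbonyl group by a borane (hydride from boron to carbon), 143 steps: -41.0 kcal/mol, 31%; this step's class, 157 steps: -31.9 kcal/mol, 33%; a cheletropic loss of carbon monoxide from a cyclic ketone to a diene, 386 steps: +28.9 kcal/mol, 58%. Within 2 points of the median of this step's class: there lie eight of ten or more of its steps, and so much a next step of the class has to allow for; less far the more downhill that next step is.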